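`C=C[C:1]#[N+:2][O-:5].C[C:3](C)=[CH:7]Cl`

Two bonds have to be made: C1-C7 forms, and O5-C3 forms. All bonds of the drawn reactants persist in some order. The triple bond C1-N2 drops to a double bond, and the double bond C7-C3 drops to a single bond. The reactants are `C=C[C:1]#[N+:2][O-:5]`, in which a vinyl group sits on C1 and the chain C1, N2, O5 carries a positive formal charge on nitrogen and a negative one on oxygen, and `C[C:3](C)=[CH:7]Cl`, in which C3 bears two methyl groups and C7 bears the chlorine atom and a hydrogen atom. In the product `C=C[C:1]1=[N:2][O:5][C:3](C)(C)[C@H:7]1Cl` the oxygen is therefore attached to the dimethyl carbon, and the carbon with the chlorine atom is attached to C1. At the saddle point the reacting atoms C1, N2, O5, C3 and C7 form a ring of five atoms. How high does this saddle point lie, and how does the answer depend on the level that evaluates it? A convention comes first: energies are given in electronic energy at B3LYP-D3(BJ)/def2-SVP in the gas phase, unless something else is named, and a barrier is counted from the separated molecules. The saddle point and the minima on both sides were optimised at B3LYP-D3(BJ)/def2-SVP, and every other level is a single point on those structures. For the geometry's own level the calculation gives a barrier of 10.6 kcal/mol in electronic energy above the separated molecules at B3LYP-D3(BJ)/def2-SVP in the gas phase. The step comes with a reaction energy in electronic energy between the separate, relaxed molecules of the two sides at B3LYP-D3(BJ)/def2-SVP in the gas phase that comes to -44.6 kcal/mol. What do the other levels make of the same structures? The next level in line yields a barrier of 17.7 kcal/mol in electronic energy above the separated molecules at B3LYP/6-31G(d)//B3LYP-D3(BJ)/def2-SVP in the gas phase. As for the shift, going from B3LYP-D3(BJ)/def2-SVP to B3LYP/6-31G(d)//B3LYP-D3(BJ)/def2-SVP, in electronic energy in the gas phase, raises the barrier, counted from the separated molecules, by 7.1 kcal/mol. A further level is evaluated on these structures, and there going from B3LYP-D3(BJ)/def2-SVP to PBE0-D3(BJ)/def2-SVP//B3LYP-D3(BJ)/def2-SVP, in electronic energy in the gas phase, moves the barrier, counted from the separated molecules, by 0.8 kcal/mol, which counts as about the same. Two levels remain, taken one basis set after the other. For the former of them the result is a barrier of 14.8 kcal/mol in electronic energy above the separated molecules at M06-2X/6-31G(d)//B3LYP-D3(BJ)/def2-SVP in the gas phase. Against the geometry's own level, going from B3LYP-D3(BJ)/def2-SVP to M06-2X/6-31G(d)//B3LYP-D3(BJ)/def2-SVP, in electronic energy in the gas phase, raises the barrier, counted from the separated molecules, by 4.2 kcal/mol. For the remaining level the single points return a barrier of 18.7 kcal/mol in electronic energy above the separated molecules at M06-2X/def2-TZVP//B3LYP-D3(BJ)/def2-SVP in the gas phase. As the closing shift, going from B3LYP-D3(BJ)/def2-SVP to M06-2X/def2-TZVP//B3LYP-D3(BJ)/def2-SVP, in electronic energy in the gas phase, raises the barrier, counted from the separated molecules, by 8.1 kcal/mol.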